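`C[C:6]1=[CH:10][C@H:3]2[O:8][C:1](=O)[C@:2]1(C(F)(F)F)[CH:7]=[CH:11]2>>O=[C:1]=[O:8].C[c:6]1[c:2](C(F)(F)F)[cH:7][cH:11][cH:3][cH:10]1`

`CS[C:6]1=[CH:10][C@@H:3]2[O:8][C:1](=O)[C@@:2]1(C(F)(F)F)[CH:7]=[CH:11]2>>O=[C:1]=[O:8].CS[c:6]1[c:2](C(F)(F)F)[cH:7][cH:11][cH:3][cH:10]1`

Taken from left to right as drawn, the one reaction is a retro-Diels-Alder loss of carbon dioxide from the bicyclic adduct of a 2-pyrone and an alkyne and so is the other.

The single change between the two structures is the group on C6: a methyl group in the methyl member, a methylthio group, bonded through sulfur, in the methylthio member. On the left-hand side of each reaction stands one bicyclic molecule, with bridgehead carbons C2 and C3 linked by three bridges of two atoms each: C6-C10, drawn as a double bond; C7-C11, also a double bond; and the lactone unit C1-O8, in which C1 carries a carbonyl oxygen and is bonded to C2, and O8 is bonded to C3. C2 also bears a trifluoromethyl group. On the right-hand side stand two molecules: carbon dioxide, made of C1, O8 and the carbonyl oxygen, and a benzene ring of C2, C7, C11, C3, C10 and C6. The bonds C2-C1 and C3-O8 are gone on the right-hand side, and no pair of atoms unbonded on the left-hand side is bonded on the right-hand side. O8-C1 rises to a double bond. C2-C7, C2-C6, C11-C3 and C3-C10, single on the left-hand side, gain double-bond character as bonds of the benzene ring, and C7-C11 and C6-C10, double on the left-hand side, are bonds of that same ring. On the left-hand side the changed group sits on C6, an atom of the C6-C10 double bond, and C6 is bonded to C2, an end of the broken C2-C1 bond. On the right-hand side it sits on the ring atom C6, next to C2 and with C10 between it and C3.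

Which member has the lower, that is the more negative, reaction energy is said only for differences above 1.0 kcal/mol; a reaction energy is, for both members, the difference between the separate, relaxed molecules of the two sides, left-hand side subtracted from right-hand side; the reaction energies compared come from the single level B3LYP-D3(BJ)/def2-SVP, for the gas phase; structures are not part of the comparison: reactants and products are those of B3LYP-D3(BJ)/def2-SVP, and so are the harmonic frequencies; in the free energies the temperature is 298.15 K and each molecule is an ideal gas at 1 atm; where one molecule becomes two, vibration is traded for the free motion of a further molecule, and the entropy so gained puts the reaction energy in free energy below the electronic one.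

The reaction energies in electronic energy are -48.8 kcal/mol (the methyl member) and -47.6 kcal/mol (the methylthio member): the methyl member is lower in reaction energy by 1.2 kcal/mol.

Taken in free energy, the reaction energy is -62.8 kcal/mol in the methyl member's case and -61.8 kcal/mol in the methylthio member's; with a difference of 1.0 kcal/mol no lower member is named.

Subtracting the methyl member's reaction energy from the methylthio member's gives the energy of a formal exchange: the methylthio member's reaction forwards, the methyl member's backwards.

As the kind of energy changes, the methyl member's reaction energy shifts by -14.0 kcal/mol, the methylthio member's by -14.2 kcal/mol; the difference reads +1.2 kcal/mol in electronic energy and +1.0 kcal/mol in free energy and so changes by 0.2 kcal/mol.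

Within the class (326 counted pairs from 245 reactions), the median sizes are 13.4 kcal/mol for the shift of a reaction energy and 0.4 kcal/mol for the change of a difference; in eight pairs out of ten the change stays at 0.8 kcal/mol or less; of 247 pairs with a lower member in electronic energy, that member is still the lower in free energy in 213, the other one in none, and the call is too close in 34; this pair is part of that count.

If the pair is a new one of this class, take the difference as it stands in electronic energy and use that value in free energy: eight pairs out of ten stay within 0.8 kcal/mol; in 213 of the 247 ranked pairs the lower member stays the same; single reaction energies are shifted at least twice as much, 13.4 kcal/mol against 0.4 kcal/mol in the median; the accuracy of the harmonic treatment is not what these counts test.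

Held against that rule, this pair's difference changes by 0.2 kcal/mol, within the rule's 0.8 kcal/mol; in electronic energy the lower reaction energy belongs to the methyl member; in free energy the call is too close.

How often such an estimate holds was counted on some computed cases of the class; for further cases it may hold less often.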